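What can be trusted before any energy is named? Only the drawing: `CC[C:7](=O)[N:9](C)/[CH:6]=[N:2]/c1ccncc1>>CC[C:7](=O)[N:2](c1ccncc1)/[CH:6]=[N:9]/C`. C7 is a carbonyl carbon with an ethyl group on it, and on the left it is bonded to N9, which also carries a methyl group. C6 bears one hydrogen and stands between N9 and N2. N2 carries a pyridine ring. Reading across the arrow, C7-N2 forms and C7-N9 breaks; N9-C6 rises to a double bond and C6-N2 drops to a single bond. The methyl group stays on N9, and the ring stays on N2. The step drawn here, read from left to right, is a 1,3-shift of an acyl group between the two nitrogens of an amidine.

Two things have to be known. How high is the saddle point between these structures? And what happens to that height when the kind of energy is changed? A barrier means nothing until its terms are named, and here the level is ωB97M-V/def2-TZVP//B3LYP-D3(BJ)/def2-SVP in the gas phase, energies are told in electronic energy and a barrier is measured from the reactant at its lowest located minimum, save where something else is named. On those terms the step carries a barrier that comes to 39.7 kcal/mol in electronic energy above the reactant at its lowest located minimum at ωB97M-V/def2-TZVP//B3LYP-D3(BJ)/def2-SVP in the gas phase.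

A sceptic asks next what that bare number leaves out. The vibrations are missing, and zero-point energy is the term to check, which leaves the step with a barrier that comes to 37.8 kcal/mol in electronic energy with zero-point energy above the reactant at its lowest located minimum at ωB97M-V/def2-TZVP//B3LYP-D3(BJ)/def2-SVP in the gas phase.

The enthalpy of activation is the enthalpy of the saddle point minus that of the reactant, with zero-point and thermal energy included in both. For this step the calculation arrives at a barrier that comes to 37.8 kcal/mol in enthalpy above the reactant at its lowest located minimum at ωB97M-V/def2-TZVP//B3LYP-D3(BJ)/def2-SVP in the gas phase.

What of free energy? Here the step has a barrier that comes to 37.8 kcal/mol in free energy (harmonic, 1 atm) above the reactant at its lowest located minimum at ωB97M-V/def2-TZVP//B3LYP-D3(BJ)/def2-SVP in the gas phase. Does that figure hang on the treatment of the soft vibrations? Handling the low modes separately gives a barrier that comes to 37.8 kcal/mol in free energy (low modes after Grimme, 1 atm) above the reactant at its lowest located minimum at ωB97M-V/def2-TZVP//B3LYP-D3(BJ)/def2-SVP in the gas phase. The standard state is the remaining choice to test. With harmonic modes, the calculation places the step at a barrier that comes to 37.8 kcal/mol in free energy (harmonic, 1 M) above the reactant at its lowest located minimum at ωB97M-V/def2-TZVP//B3LYP-D3(BJ)/def2-SVP in the gas phase. Making both choices at once yields a barrier that comes to 37.8 kcal/mol in free energy (low modes after Grimme, 1 M) above the reactant at its lowest located minimum at ωB97M-V/def2-TZVP//B3LYP-D3(BJ)/def2-SVP in the gas phase.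

What does the level behind the geometries say about that same change of kind? At B3LYP-D3(BJ)/def2-SVP in the gas phase, free energy (low modes after Grimme, 1 M) in place of electronic energy lowers the barrier, counted from the reactant at its lowest located minimum, by 1.9 kcal/mol.

Where does the step lead? The path ends with a reaction energy that comes to 7.1 kcal/mol in electronic energy between the minima at the two ends of the path at ωB97M-V/def2-TZVP//B3LYP-D3(BJ)/def2-SVP in the gas phase. The geometry level has a reaction energy that comes to 8.0 kcal/mol in electronic energy between the minima at the two ends of the path at B3LYP-D3(BJ)/def2-SVP in the gas phase.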